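Look first at the groups that sit on the reacting atoms in `C1COC([C:2]#[N+:9][S-:4])O1.COC(=O)[C:7]#[C:6]C(F)(F)F>>COC(=O)[c:7]1[c:2](C2OCCO2)[n:9][s:4][c:6]1C(F)(F)F`. As drawn, from left to right, this step is a 1,3-dipolar cycloaddition of a nitrile sulfide to an alkyne. What do you find at C2? It is the carbon end of the nitrile sulfide `[S-:4][N+:9]#[C:2]C1OCCO1`, and beside its triple bond to N9 it carries one substituent: a ring carbon that holds one hydrogen and is bonded to two oxygens, with those two oxygens linked by a two-carbon bridge. N9 bears the formal plus charge. S4, bonded to N9, bears the formal minus charge and has no other partner. And what sits on the alkyne `COC(=O)[C:7]#[C:6]C(F)(F)F`? C7 carries the methyl ester group and C6 carries the trifluoromethyl group, so the two ends of the triple bond are different. Now turn to the right-hand side, where you have one molecule, `COC(=O)[c:7]1[c:2](C2OCCO2)[n:9][s:4][c:6]1C(F)(F)F`. What is new in it? It holds a new ring of five atoms, with sulfur and nitrogen as neighbours, and it carries no formal charge. Which atoms are joined? C2-C7 is a new bond, between the carbon of the nitrile sulfide and the alkyne carbon with the ester group. S4-C6 is a new bond, between the sulfur and the alkyne carbon with the trifluoromethyl group. Is any bond gone? None is lost outright, but two bonds are drawn triple on the left only. C2-N9 drops to a double bond in the ring as you write it out, and C7-C6 drops to a double bond as well. By reaction energy is meant the difference between the separate, relaxed molecules of the two sides; the geometries come from B3LYP-D3(BJ)/def2-SVP and stay the same at both levels; electronic energies in the gas phase are used throughout. From M06-2X/def2-TZVP to ωB97M-V/def2-TZVP this step's reaction energy goes from -91.0 kcal/mol to -97.3 kcal/mol: a shift of -6.3 kcal/mol. For this class (396 counted steps), the shift has a median of -6.8 kcal/mol, eight of ten from -7.8 kcal/mol to -5.9 kcal/mol; among those counted, this step lies inside that span. With a further step of this class in hand, the estimate of the reaction energy at ωB97M-V/def2-TZVP is the value at M06-2X/def2-TZVP less 6.8 kcal/mol; 1.0 kcal/mol is the margin, as far as that span reaches from the median; such a margin covers the move from one level to the other and says nothing of the error left at the second. On this step: -91.0 kcal/mol less 6.8 kcal/mol gives -97.8 kcal/mol; the value computed at ωB97M-V/def2-TZVP is -97.3 kcal/mol; the difference, 0.5 kcal/mol, is inside the margin.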